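`CC(C)[S@:2](=[O:8])[S:7][CH2:5]c1ccc(C(F)(F)F)cc1`

How high is the barrier for this sulfur compound to fall apart, and how much does that number depend on the level of theory?

Let's begin with the drawing. S2 carries an isopropyl group and a doubly bound oxygen, O8, and it is joined to a second sulfur, S7. S7 is bound to C5, which carries the hydrogen H5 and a benzene ring bearing a trifluoromethyl group. Follow the chain from O8 through S2, S7 and C5, and you end at H5.

Here is the reaction as drawn: `CC(C)[S@:2](=[O:8])[S:7][CH2:5]c1ccc(C(F)(F)F)cc1>>CC(C)[S:2][OH:8].FC(F)(F)c1ccc([CH:5]=[S:7])cc1`

Now read off what changes. The H5-C5 bond breaks and the S7-S2 bond breaks, while a new H5-O8 bond forms. C5-S7 rises to a double bond, and S2-O8 drops to a single bond. The products are the two molecules on the right.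

As drawn, from left to right, this step is a syn elimination of a thiosulfinate over five centres, giving a thiocarbonyl compound and a sulfenic acid.

At the saddle point the reacting atoms form a ring of five atoms. That saddle point and the minima on both sides were optimised at B3LYP-D3(BJ)/def2-SVP, and every other level here is a single point on those geometries. So there are two questions to ask. How high is the barrier at each level? And how far apart do the levels stand?

Here the level is B3LYP-D3(BJ)/def2-SVP in the gas phase, energies are told in electronic energy and a barrier is measured from the reactant at its lowest located minimum, save where something else is named. Start with the level of the geometry, where the calculation finds a 15.1 kcal/mol barrier at B3LYP-D3(BJ)/def2-SVP in the gas phase, in electronic energy, above the reactant at its lowest located minimum. Take the first of the other levels, which keeps the def2-SVP basis set in its name, and you have a 12.8 kcal/mol barrier at B3LYP/def2-SVP//B3LYP-D3(BJ)/def2-SVP in the gas phase, in electronic energy, above the reactant at its lowest located minimum. Changing the basis set brings us to a 20.1 kcal/mol barrier at B3LYP-D3(BJ)/6-31G(d)//B3LYP-D3(BJ)/def2-SVP in the gas phase, in electronic energy, above the reactant at its lowest located minimum. On that basis set, the last level yields a 20.4 kcal/mol barrier at M06-2X/6-31G(d)//B3LYP-D3(BJ)/def2-SVP in the gas phase, in electronic energy, above the reactant at its lowest located minimum.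

Now the reaction energies, in the same sequence. The level of the geometry gives a reaction energy of 15.6 kcal/mol at B3LYP-D3(BJ)/def2-SVP in the gas phase, in electronic energy, between the separate, relaxed molecules of the two sides. The next level has a reaction energy of 5.3 kcal/mol at B3LYP/def2-SVP//B3LYP-D3(BJ)/def2-SVP in the gas phase, in electronic energy, between the separate, relaxed molecules of the two sides. Then comes a reaction energy of 18.0 kcal/mol at B3LYP-D3(BJ)/6-31G(d)//B3LYP-D3(BJ)/def2-SVP in the gas phase, in electronic energy, between the separate, relaxed molecules of the two sides. For the final level, the step has a reaction energy of 13.6 kcal/mol at M06-2X/6-31G(d)//B3LYP-D3(BJ)/def2-SVP in the gas phase, in electronic energy, between the separate, relaxed molecules of the two sides.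

Back to the barrier, then: how far does each level stand from the level of the geometry? For the first, set against B3LYP-D3(BJ)/def2-SVP, B3LYP/def2-SVP//B3LYP-D3(BJ)/def2-SVP lowers the barrier, counted from the reactant at its lowest located minimum, by 2.3 kcal/mol; both barriers are in electronic energy in the gas phase. For the second, set against B3LYP-D3(BJ)/def2-SVP, B3LYP-D3(BJ)/6-31G(d)//B3LYP-D3(BJ)/def2-SVP raises the barrier, counted from the reactant at its lowest located minimum, by 5.0 kcal/mol; both barriers are in electronic energy in the gas phase. For the third, set against B3LYP-D3(BJ)/def2-SVP, M06-2X/6-31G(d)//B3LYP-D3(BJ)/def2-SVP raises the barrier, counted from the reactant at its lowest located minimum, by 5.3 kcal/mol; both barriers are in electronic energy in the gas phase. Outside that comparison, ωB97M-V/def2-TZVP, which benchmarks usually find more accurate, gives this step a barrier of 26.0 kcal/mol and a reaction energy of +21.4 kcal/mol on the same geometries.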